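Groups first, in `[CH2:1]=[CH:5][CH2:2][S:9][C:3](=[CH2:8])CO`: S9 sits between C3 and the allyl methylene C2, and C3 also bears a hydroxymethyl group and the methylene end C8 by a double bond. C2 is bonded to C5, which holds the methylene end C1 by a double bond. The whole step as drawn: `OC[C:3]([S:9][CH2:2][CH:5]=[CH2:1])=[CH2:8]>>OC[C:3](=[S:9])[CH2:8][CH2:1][CH:5]=[CH2:2]`. The step drawn here, read from left to right, is a Claisen-type [3,3]-sigmatropic rearrangement of an allyl vinyl or allyl aryl ether, sulfide or amine. C8-C1 forms, a new bond between the two methylene ends, and S9-C2 breaks, which takes sulfur off the allyl carbon. C3-S9 rises to a double bond, C8-C3 drops to a single bond, C2-C5 rises to a double bond and C5-C1 drops to a single bond. In the product C3 bears sulfur as a thiocarbonyl, and C2 is the end of a new terminal alkene. At the saddle point the reacting atoms form a ring of six atoms, a chair. B3LYP-D3(BJ)/def2-SVP, gas phase, for energies, geometries and harmonic frequencies alike; in this class one molecule passes through the saddle point, and both barriers count from the reactant at its lowest located minimum. At absolute zero the vibrations still hold energy, the zero-point energy; its change up to the saddle point corrects the electronic barrier. This step's barrier: 16.3 kcal/mol in electronic energy, 16.1 kcal/mol with zero-point energy; the correction is -0.2 kcal/mol. In the 2,211 steps counted for this class the median correction is -1.4 kcal/mol, four in five from -1.8 kcal/mol to -0.9 kcal/mol; this step's correction lies over that range. A margin of 0.5 kcal/mol around the electronic barrier less 1.4 kcal/mol took in at least four in five of these steps: keep it for a further step. Checked on this step itself: 14.9 kcal/mol from the rule, 16.1 kcal/mol from the calculation, a distance of 1.2 kcal/mol, outside the margin.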